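In `Cl[C:9]#[N+:5][O-:8]` the carbon C9 bears a chlorine and is triply bonded to the positively charged N5, which holds the negatively charged O8. In `O=C(c1ccco1)[CH:6]=[CH2:7]` the alkene carbon C6 sits next to a carbonyl group that carries a furan ring, while C7 is an unsubstituted methylene end.

Which bonds have to change to reach `O=C(c1ccco1)[C@@H:6]1[O:8][N:5]=[C:9](Cl)[CH2:7]1`? C9-C7 forms and O8-C6 forms. C9-N5 drops to a double bond, and C7-C6 drops to a single bond. The oxygen thus ends up on the carbon beside the carbonyl group, and the chlorine stays on C9.

What shape does the saddle point take? In the optimised structure the reacting atoms form a ring of five atoms, and the carbonyl group is s-cis to the reacting C7-C6 double bond. The geometry was found at B3LYP-D3(BJ)/def2-SVP in the gas phase; the other levels are single points on the structures optimised there.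

How high is the barrier at the geometry's own level, and what does each of the other levels give for it? A convention comes before the numbers: energies are given in electronic energy at B3LYP-D3(BJ)/def2-SVP in the gas phase, unless something else is named, and a barrier is counted from the separated molecules.

At the geometry's own level the calculation finds a 0.6 kcal/mol barrier in electronic energy above the separated molecules at B3LYP-D3(BJ)/def2-SVP in the gas phase.

What does the next level give? The single points yield a 3.1 kcal/mol barrier in electronic energy above the separated molecules at PBE0-D3(BJ)/def2-TZVP//B3LYP-D3(BJ)/def2-SVP in the gas phase.

And the remaining level? Here the computed result is a 5.4 kcal/mol barrier in electronic energy above the separated molecules at ωB97M-V/def2-TZVP//B3LYP-D3(BJ)/def2-SVP in the gas phase.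

What is released once the ring is closed? The geometry's own level has a -51.4 kcal/mol reaction energy in electronic energy between the separate, relaxed molecules of the two sides at B3LYP-D3(BJ)/def2-SVP in the gas phase. The second level in the series has a -56.2 kcal/mol reaction energy in electronic energy between the separate, relaxed molecules of the two sides at PBE0-D3(BJ)/def2-TZVP//B3LYP-D3(BJ)/def2-SVP in the gas phase. For the third, the computed value is a -58.9 kcal/mol reaction energy in electronic energy between the separate, relaxed molecules of the two sides at ωB97M-V/def2-TZVP//B3LYP-D3(BJ)/def2-SVP in the gas phase.

How do the barriers stand against the geometry's own level? For the second level, set against B3LYP-D3(BJ)/def2-SVP, PBE0-D3(BJ)/def2-TZVP//B3LYP-D3(BJ)/def2-SVP raises the barrier, counted from the separated molecules, by 2.5 kcal/mol, both in electronic energy in the gas phase.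

For the third level, set against B3LYP-D3(BJ)/def2-SVP, ωB97M-V/def2-TZVP//B3LYP-D3(BJ)/def2-SVP raises the barrier, counted from the separated molecules, by 4.8 kcal/mol, both in electronic energy in the gas phase.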